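A: Start with the drawing, `c1coc([C@H:4]2[CH:2]=[CH:6][CH:3]=[CH:5]2)n1`. A five-membered carbon ring holds two double bonds, and its one saturated carbon, C4, bears both H4 and the oxazolyl group. C5 and C2 are the ring neighbours of C4.

B: And the product?

A: `c1coc([C:4]2=[CH:2][CH:6]=[CH:3][CH2:5]2)n1`. The former H4 now stands on C5. H4-C4 breaks and H4-C5 forms. As drawn, C4-C2 rises to a double bond and C2-C6 drops to a single bond. Likewise C6-C3 rises to a double bond and C3-C5 drops to a single bond. The oxazolyl group ends up on a carbon of the diene.

B: What would one say from the structures alone?

A: A forecaster reasoned that the oxazolyl group is out of conjugation with the diene in the reactant and would be conjugated with it in the product. It reasoned that the product should therefore be the more stable side, so that the transition state should come early. For the height, the forecaster argued that the ring keeps the two carbons close, and that the conjugating substituent should bring the barrier down relative to the unsubstituted ring. The forecaster pictured the hydrogen bridging the two carbons in one smooth motion, so that the two bonds would change together. It expected one stage, one transition state and nothing in between.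

B: Then walk the path. I need the conventions.

A: For the energies, barriers are counted from the minimum at the reactant end of the path; unless something else is named they are given in electronic energy, in the gas phase, at B3LYP-D3(BJ)/def2-SVP. For the bonds, bond orders are Wiberg bond orders in the IAO basis and charges are IAO charges.

B: Where does H4 stand on the way up?

A: Look at its two distances to the ring: at 25% of the stretch of the path in which the bonds change the electronic energy at B3LYP-D3(BJ)/def2-SVP in the gas phase is 14.7 kcal/mol above the minimum at the reactant end of the path, with H4-C5 at 1.62 Å (bond order 0.13), H4-C4 at 1.16 Å (0.72).

B: And the top?

A: On the location, the transition state comes at 48% of the stretch of the path in which the bonds change. The blind forecast that the transition state would be early does not hold: judged by how far the bond changes have come, the transition state is central.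

B: How high is it?

A: The path's summit corresponds to a 20.9 kcal/mol barrier in electronic energy above the minimum at the reactant end of the path at B3LYP-D3(BJ)/def2-SVP in the gas phase. On the same geometries the second method yields a 22.8 kcal/mol barrier in electronic energy above the minimum at the reactant end of the path at ωB97M-V/def2-TZVP//B3LYP-D3(BJ)/def2-SVP in the gas phase.

B: Against the estimate?

A: The blind forecast of 23.0 kcal/mol for the barrier in electronic energy above the minimum at the reactant end of the path at B3LYP-D3(BJ)/def2-SVP in the gas phase was 2.1 kcal/mol too high.

B: Now the far side. What does H4 look like once it has crossed?

A: Watch the same two contacts again: at 79% of the stretch of the path in which the bonds change the electronic energy at B3LYP-D3(BJ)/def2-SVP in the gas phase is 8.3 kcal/mol above the minimum at the reactant end of the path, with H4-C5 at 1.16 Å (bond order 0.76), H4-C4 at 1.63 Å (0.11).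

B: Does either bond to H4 take the lead?

A: The calculation locates each one: H4-C4 is half changed at 49% of the stretch of the path in which the bonds change, and H4-C5 is half changed at 53% of that stretch. As for the sequence, the blind forecast that the two bonds would change together along the path is left without a verdict here.

B: That leaves the shape of the whole path.

A: Concerning that, the forecast that the path would run in one stage holds: along the path the bonds change in one stage.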